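The bonds to make and break sit on the named atoms of `O=[C:3](O)[CH3:2].O[OH:1]>>[CH4:2].O=[C:3](O)[O:1]O`: C2-H1 and C3-O1 form, O1-H1 and C2-C3 break. In this step a carbon-hydrogen bond forms, a carbon-oxygen bond forms, a carbon-carbon bond breaks and a hydrogen-oxygen bond breaks; the steps of its class, steps that start from two molecules, taken from a public data set and computed anew, all share this pattern of bonds between the same elements. Membership goes by the changing bonds and by which of them share an atom, not by what else the molecules bear; the largest member has 10 non-hydrogen atoms.

The first molecule is acetic acid. C2 is its methyl carbon, with three hydrogens, and C3 is its sole neighbour other than hydrogen. C3 is the carboxyl carbon, bearing a doubly bonded oxygen and a hydroxyl group besides C2. The second molecule is hydrogen peroxide: two oxygens joined by a single bond, with one hydrogen on each. O1 is one of these oxygens, and H1 is the hydrogen it bears. Neither molecule has a formal charge as drawn. At the saddle point the reacting atoms C2, C3, O1 and H1 form a ring of four atoms. One product is methane, in which H1 is the fourth hydrogen on C2. The other is peroxycarbonic acid: C3 now bears O1 in place of C2, and O1 now bears the second peroxide oxygen and no hydrogen.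

Gas phase, electronic energies, barriers from the separated molecules; the geometries come from B3LYP-D3(BJ)/def2-SVP. +6.3 kcal/mol: by so much this step's barrier moves from B3LYP-D3(BJ)/def2-SVP, 68.1 kcal/mol, to ωB97M-V/def2-TZVP, 74.4 kcal/mol. For that change the class's median is +8.8 kcal/mol over 69 steps computed alike; eight of ten lie between +6.8 kcal/mol and +10.3 kcal/mol; this step lies under the lower end of that span. Add the class's median to a barrier at B3LYP-D3(BJ)/def2-SVP: in eight of ten or more of these steps the sum lay within 2.0 kcal/mol of the barrier at ωB97M-V/def2-TZVP; on a next step of the class allow for as much. 6.3 kcal/mol is this step's miss with nothing added, 2.5 kcal/mol its miss with the median added (68.1 kcal/mol gives 76.9 kcal/mol, against 74.4 kcal/mol at ωB97M-V/def2-TZVP); the second is outside the allowance. The 69 steps counted include this step.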